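What barrier and what transition state belong to the rearrangement `N[C:4](C[CH2:1][C:2](=O)O)=[O:5]>>N[C:4]1([O:5][C:2](=O)O)C[CH2:1]1`? The forecaster saw only the structures, the bonds that change, the level and the medium; it saw no energy, no length and no bond order from the calculation.

On the left, C4 is the amide carbon, double-bonded to O5 and carrying the amino group, and a chain of two methylene carbons, the second of them C1, leads from it to the carboxyl carbon C2. Two bonds form, C1-C4 and C2-O5, while C1-C2 breaks and C4-O5 drops to a single bond. The product is drawn with a three-membered carbon ring. Its C4 bears the amino group and O5, and O5 is bonded to C2. The amino group, the other methylene carbon and the two oxygens on C2 keep their bonds as drawn. The reacting atoms C1, C2, O5 and C4 form a ring of four atoms in the transition state.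

The forecaster reasoned that an unactivated carbon-carbon bond to a carboxyl group must break with no strong driving force. The forecaster reasoned that the amino group would make the amide carbonyl a poor electrophile. The forecaster argued that a stabilized amide and a carboxylic acid would be destroyed to build the three-membered ring. From these burdens the forecaster inferred a figure for the barrier. The forecaster reasoned that the step would be strongly endothermic and that the transition state should lie late and resemble the product. The forecaster expected C1-C2 to be substantially stretched at the transition state and C2-O5 to be well on its way to formation, and it guessed a length for each.

Now to the calculation. It locates a saddle point with a single imaginary frequency of 608i cm-1, and the path has a single stage. The bond that breaks starts out with C1-C2 at 1.51 Å at the reactant end of the path. The optimised saddle point has C1-C2 at 2.21 Å at the transition state, and the forecast of 2.10 Å for C1-C2 is 0.11 Å shorter than the calculated value and counts as a hit. The new carbon-oxygen bond appears with C2-O5 at 1.47 Å. The forecast of 1.90 Å for C2-O5 is 0.43 Å longer than the calculated value. At the other end of the step the structure has C2-O5 at 1.33 Å at the product end of the path. For the ring closure the computed values are C1-C4 at 2.05 Å at the transition state and C1-C4 at 1.50 Å at the product end of the path.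

How far has each bond come? Charges are IAO charges and bond orders are Wiberg bond orders in the IAO basis, at B3LYP-D3(BJ)/def2-SVP. The bond order of C1-C4 at the transition state, 0.30, is smaller than that of C2-O5, 0.77. At the same point the calculation has a bond order of 0.32 for C1-C2 at the transition state and a bond order of 1.10 for C4-O5. Measured as progress, C1-C4 has covered 31% of the way to its product bond order, C2-O5 has covered 71% of the way to its product bond order, and C1-C2 has covered 67% of the way to its product bond order. The three forming and breaking bonds have made 56% of their change in bond order on average, and the blind forecast that the transition state would be late does not hold: the transition state is central. At the transition state, C2-O5 is further along than C1-C4, and along the path C2-O5 changes before C1-C4. The motion across the saddle point divides as follows in the calculation: C1-C2 makes up 59% of the stretching of the three forming and breaking bonds in the imaginary mode, C1-C4 makes up 24% of the stretching of the three forming and breaking bonds in the imaginary mode, and C2-O5 makes up 16% of the stretching of the three forming and breaking bonds in the imaginary mode.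

The charges at the reacting atoms come next. The methylene end appears as C1 with a charge of -0.29 e at the reactant end of the path and C1 with a charge of -0.48 e at the transition state. The carboxyl carbon appears as C2 with a charge of 0.53 e at the reactant end of the path and C2 with a charge of 0.62 e at the transition state. The oxygen that moves onto it appears as O5 with a charge of -0.50 e at the reactant end of the path and O5 with a charge of -0.37 e at the transition state.

That leaves the energy. Here, what follows is electronic energy at ωB97M-V/def2-TZVP on geometries from B3LYP-D3(BJ)/def2-SVP in the gas phase wherever nothing else is named, with each barrier counted from the minimum at the reactant end of the path. The step as a whole comes with a reaction energy of 37.9 kcal/mol in electronic energy between the minima at the two ends of the path at ωB97M-V/def2-TZVP//B3LYP-D3(BJ)/def2-SVP in the gas phase. With the saddle point and the minima on both sides kept as optimised at B3LYP-D3(BJ)/def2-SVP, the barrier in electronic energy above the minimum at the reactant end of the path in the gas phase comes to 88.8 kcal/mol at B3LYP-D3(BJ)/def2-SVP, 88.7 kcal/mol at M06-2X/def2-TZVP and 89.6 kcal/mol at ωB97M-V/def2-TZVP. The blind forecast of 70.0 kcal/mol for the barrier in electronic energy above the minimum at the reactant end of the path at ωB97M-V/def2-TZVP//B3LYP-D3(BJ)/def2-SVP in the gas phase lies 19.6 kcal/mol under the calculated value.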